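The bonds to be made and broken are read from the drawn reaction, `C[C:2]#[N+:9][CH2-:4].CC(C)(Br)[CH:5]=[O:7]>>CC(C)(Br)[C@@H:5]1[C:2](C)=[N:9][CH2:4][O:7]1`. The step drawn here, read from left to right, is a 1,3-dipolar cycloaddition of a nitrile ylide to a carbonyl group. On the left stands the ylide `[CH2-:4][N+:9]#[C:2]C`: C2 carries a methyl group and a triple bond to N9, which bears the formal positive charge, and N9 is joined to the methylene carbon C4, which bears the formal negative charge. Its partner `CC(C)(Br)[CH:5]=[O:7]` is an aldehyde: C5 holds one hydrogen, a double bond to O7 and a carbon that bears a bromine atom and two methyl groups. On the right stands one neutral molecule, `C[C:2]1=[N:9][CH2:4][O:7][C@@H:5]1C(C)(C)Br`, with a five-membered ring of C2, N9, C4, O7 and C5. C2-C5 forms between the methyl-bearing carbon of the ylide and the aldehyde carbon. C4-O7 forms between the methylene carbon and the aldehyde oxygen. No atom is lost from either reactant, and the drawing shows no bond broken outright. C5-O7 drops to a single bond, and N9 has a double bond to C2 in place of the triple bond. The formal charges at N9 and C4 are gone, and C5 is drawn as a stereocentre with one defined configuration. The energies are electronic, in the gas phase; reaction energies are differences between the separate, relaxed molecules of the two sides; only the level of the energy changes: the geometries are those of B3LYP-D3(BJ)/def2-SVP. At M06-2X/def2-TZVP this step's reaction energy is -63.3 kcal/mol; at ωB97M-V/def2-TZVP it is -64.8 kcal/mol, a shift of -1.5 kcal/mol. Within the class, over 51 counted steps, the shift has its median at -1.4 kcal/mol; -1.8 kcal/mol to -1.0 kcal/mol holds eight of ten; this step, one of those counted, lies inside that span. For a further step of this class, take 1.4 kcal/mol off the value at M06-2X/def2-TZVP, and the result estimates its reaction energy at ωB97M-V/def2-TZVP, usually to within 0.4 kcal/mol, that span's farthest reach from its median; what the margin covers is the shift's spread among the counted steps, not the error of either level. Worked on this step, -63.3 kcal/mol less 1.4 kcal/mol makes -64.7 kcal/mol; the value computed at ωB97M-V/def2-TZVP is -64.8 kcal/mol; 0.1 kcal/mol apart, inside the margin.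

How often such an estimate holds was counted on some computed cases of the class; for further cases it may hold less often.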